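Take the reaction as drawn and read off which groups sit at its reacting atoms: `C[C@H:9](c1cccc(C(F)(F)F)c1)[OH:4].C[N:5]=[CH2:7]>>C[C:9](c1cccc(C(F)(F)F)c1)=[O:4].C[NH:5][CH3:7]`. The step drawn here, read from left to right, is an uncatalysed transfer of two hydrogens from an alcohol to an imine.

What do you see on the alcohol? C9 is a stereocentre with four different partners: a methyl group, a benzene ring, the oxygen O4 and the hydrogen H9. O4 carries H4. The ring also bears a trifluoromethyl group, and one ring carbon lies between the carbon holding that group and the carbon bonded to C9. And on the imine? N5 and C7 are joined by a double bond, N5 bears a methyl group, and C7 is a methylene end with two hydrogens. You will find no formal charge anywhere in the drawing.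

Now, which hydrogen goes where? Follow the labels. H4 starts on O4 and ends on N5: O4-H4 breaks and H4-N5 forms. H9 starts on C9 and ends on C7: H9-C9 breaks and H9-C7 forms. You can count two bonds formed and two broken, and you can see that the two hydrogens arrive at the two atoms of the imine double bond.

What is new in the products? C9-O4 rises to a double bond, which gives a ketone, and C9 is a stereocentre no longer. C7-N5 drops to a single bond, which gives dimethylamine: N5 now bears the former H4, and C7 is now a methyl group that includes H9.

Geometries from B3LYP-D3(BJ)/def2-SVP; on them electronic energies in the gas phase, barriers from the separated molecules. Between B3LYP-D3(BJ)/def2-SVP and B3LYP-D3(BJ)/def2-TZVP this step's barrier moves by +5.3 kcal/mol: from 15.9 kcal/mol to 21.2 kcal/mol. In its class the 188 steps computed alike have a median move of +5.7 kcal/mol; eight of ten of those steps lie between +4.9 kcal/mol and +6.7 kcal/mol: this step lies inside that span. The class's median added to the barrier at B3LYP-D3(BJ)/def2-SVP estimates the barrier at B3LYP-D3(BJ)/def2-TZVP for a next step computed alike, 1.0 kcal/mol being the allowance: for eight of ten or more of the counted steps the allowance was enough. With nothing added this step's barriers at B3LYP-D3(BJ)/def2-SVP and at B3LYP-D3(BJ)/def2-TZVP lie 5.3 kcal/mol apart; the class's median added gives a sum of 21.6 kcal/mol, 0.4 kcal/mol away: within the allowance. This step is one of the 188 steps counted.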